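What changes in this molecule when it reacts, and what barrier does the calculation give for that change?

Start with the groups on the ring in the reaction as drawn: `c1coc([C:5]2=[CH:8][CH:4]=[CH:1][C@H:2]2[SiH3:6])c1>>c1coc([C:5]2=[CH:2][C@H:1]([SiH3:6])[CH:4]=[CH:8]2)c1`. As drawn, from left to right, this step is a [1,5]-sigmatropic shift of a silyl group around a cyclopentadiene ring.

The reactant, `[SiH3:6][C@@H:2]1[CH:1]=[CH:4][CH:8]=[C:5]1c1ccco1`, is a cyclopentadiene that carries a silyl group and a furan ring. Going round its ring, the atoms run C5, C8, C4, C1, C2 and back to C5. C2 is the saturated ring carbon: it bears the silyl group, whose silicon is Si6, and one hydrogen atom. C5, a ring neighbour of C2, bears the furan ring, joined through the furan carbon next to the oxygen. C1, the other ring neighbour of C2, bears one hydrogen atom, and C4 and C8 each bear one as well. As drawn, C8-C5 and C1-C4 are the double bonds of the ring, while C2-C5 and C4-C8 are single bonds. The furan ring carries no reacting atom, and its link to C5 stays in place.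

Now the changes. Si6-C2 breaks and Si6-C1 forms, which places the silyl group on the neighbouring ring carbon. In the same step, C1-C4 drops to a single bond and C8-C5 drops to a single bond. C2-C5 rises to a double bond, and C4-C8 rises to a double bond. The product, `[SiH3:6][C@@H:1]1[CH:4]=[CH:8][C:5](c2ccco2)=[CH:2]1`, has C1 as its saturated ring carbon, bearing the silyl group and a hydrogen atom, and C2 now bears one hydrogen atom and no silicon.

Geometries from B3LYP-D3(BJ)/def2-SVP; on them electronic energies in the gas phase, barriers from the reactant at its lowest located minimum. This step's barrier is 15.0 kcal/mol at B3LYP/def2-SVP and 15.5 kcal/mol at B3LYP-D3(BJ)/def2-SVP: it moves by +0.5 kcal/mol. Among the 212 steps of its class computed alike the median move is -0.4 kcal/mol; between -1.1 kcal/mol and +0.4 kcal/mol lie eight of ten: this step lies over the upper end of that span. A small median move, -0.4 kcal/mol: on a next step of this class computed alike allow for 0.8 kcal/mol around the barrier at B3LYP/def2-SVP with the median added: so near the sum came to the barrier at B3LYP-D3(BJ)/def2-SVP in eight of ten or more of these steps. Tried on this step: 14.6 kcal/mol expected, 15.5 kcal/mol found at B3LYP-D3(BJ)/def2-SVP: off by 0.9 kcal/mol, outside the allowance.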